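The forecaster thought first of a four-membered ring that is never really closed. It reasoned that such an arrangement would be awkward for the orbitals, and that the saddle point should be distorted and costly. That was the first impression from `C=[CH:2]/[CH:7]=[C:6](/N)[NH:8]C`, which has to give `C=[CH:2][NH:8]C` and `N[C:6]#[CH:7]`.

What the drawn structures demand is plain enough. The methylamino nitrogen N8 sits on C6 in the reactant and on C2 in the product. N8-C2 forms. C7-C2 breaks, and N8-C6 breaks as well. C6 and C7 stay joined and appear as the triple bond of the small product, with the amino group still on C6. The four reacting atoms C2, C7, C6 and N8 make up a ring of four at the saddle point.

On the height of the barrier, the forecaster argued that the substituents would help somewhat. It thought the amino group on C6 could steady positive character there, and that the vinyl group containing C2 could take up some electron density. It expected this help to fall short of making the step easy, and it guessed its barrier on that footing. On the look of the saddle point, the forecaster reasoned that the products should lie above the reactant, so the transition state should be late and look like the two fragments. On the lengths, the forecaster assumed that a carbon-carbon bond would stretch a good deal before it lets go. It expected the breaking bond from N8 to be the shorter of the two, since the amino group on C6 should keep some hold on the departing nitrogen.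

Now the geometry of the saddle point itself. The calculation gives 1.57 Å for N8-C2 and 2.00 Å for C7-C2 and 1.53 Å for N8-C6 at the transition state. A word on definitions comes next: charges are IAO charges and bond orders are Wiberg bond orders in the IAO basis, at B3LYP-D3(BJ)/def2-SVP on the data set's geometries. By that count the calculation gives an N8-C2 bond order of 0.82 at the transition state, a C7-C2 bond order of 0.49 and an N8-C6 bond order of 0.82. For the carbon pair that stays joined it gives a C6-C7 bond order of 1.93. On how much of its change each bond shows: N8-C2 has made 70% of its change in bond order, and C7-C2 has made 56% of its change in bond order. For the other breaking bond, N8-C6 has made 28% of its change in bond order. Setting the two bonds of N8 side by side, at the transition state, N8-C6 is less advanced than N8-C2. Between the two breaking bonds, C7-C2 is further along than N8-C6 at the transition state. The calculation also finds that on average the three forming and breaking bonds stand at 51% of their change in bond order at the transition state. The charges in the ring come out as -0.34 e on C7 and 0.09 e on C6.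

That leaves the energies, and a convention for them: unless something else is named, an energy here is an electronic energy at B3LYP-D3/TZVP in the gas phase, and a barrier is counted from the reactant as the data set optimised it on its own. The energies are the RGD1 data set's own, at B3LYP-D3/TZVP; the set assigned the saddle point to this reaction with a trained classifier and reports no path followed from it at a DFT level; bond orders and charges are ours, at B3LYP-D3(BJ)/def2-SVP on the data set's geometries. For the forward step the calculation gives a barrier of 99.5 kcal/mol in electronic energy at B3LYP-D3/TZVP in the gas phase (above the reactant as the data set optimised it on its own). For the balance of the two sides it gives a reaction energy of 46.2 kcal/mol in electronic energy at B3LYP-D3/TZVP in the gas phase (between the molecules of the two sides, each as the data set optimised it on its own). For the back reaction it gives a 53.3 kcal/mol reverse barrier in electronic energy at B3LYP-D3/TZVP in the gas phase (above the separate products, each as the data set optimised it on its own).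

The guesses can now be taken one at a time. On the barrier, the blind forecast of 58.0 kcal/mol for the barrier in electronic energy at B3LYP-D3/TZVP in the gas phase (above the reactant as the data set optimised it on its own) came out 41.5 kcal/mol too low. On where the saddle point stands between the two sides, the blind forecast that the transition state would be late does not hold: this is a central transition state. On the carbon-carbon bond that breaks, the blind forecast of 2.10 Å for C7-C2 at the transition state came out 0.10 Å too long, which counts as a hit. On the bond between nitrogen and C6, the forecast of 1.95 Å for N8-C6 came out 0.42 Å too long.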